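`C/C=[C:8](O)\[C:4](=[C:6](\C)N)[NH2:3]`

One bond to make, C8-C6, and one to break, C8-C4: that is the job in `C/C=[C:8](O)\[C:4](=[C:6](\C)N)[NH2:3]>>C/C=[C:8](/O)[C:6](C)(N)[C-:4]=[NH2+:3]`. Its class: steps of two public data sets, computed anew, in which bonds between the same elements form, break and change their order in the same pattern.

The reactant is a neutral open-chain diene with no ring, and its two carbon-carbon double bonds are joined through C8-C4. C8 belongs to one of them: it carries a hydroxyl group and is double-bonded to an unlabelled carbon that holds a methyl group and one hydrogen. C4 belongs to the other: it carries the amino group of N3 and is double-bonded to C6. C6 ends the chain on that side and bears a methyl group and a second amino group.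

C8 changes its point of attachment from C4 to the neighbouring atom C6, and it takes its hydroxyl group and its own double bond along. C4-C6 drops to a single bond, and C4-N3 rises to a double bond. No hydrogen changes place, and N3 keeps both of its hydrogens. At the saddle point, C8, C4 and C6 form a three-membered ring, and C4-N3 lies outside that ring.

New in the product is a carbon with four single bonds: C6 now bears its methyl group, its amino group, C4 and C8. C4 is left with two neighbours, C6 and N3, and is drawn with a formal negative charge. N3 is drawn with a formal positive charge.

Barriers from the minimum at the reactant end of the path, in electronic energy, in the gas phase, on geometries optimised at B3LYP-D3(BJ)/def2-SVP. The barrier of this step: 59.2 kcal/mol at M06-2X/def2-TZVP; 58.9 kcal/mol at ωB97M-V/def2-TZVP; the move, -0.3 kcal/mol. Its class, 116 steps computed alike, has a median of -0.3 kcal/mol for that change, with eight of ten from -1.1 kcal/mol to +0.6 kcal/mol: this step lies inside that span. The class's median move, -0.3 kcal/mol, is small: what counts on a next step of this class computed alike is the allowance: the barrier at M06-2X/def2-TZVP with the median added came within 0.9 kcal/mol of the barrier at ωB97M-V/def2-TZVP in eight of ten or more of these steps. On this step itself 59.2 kcal/mol with the median added gives 58.9 kcal/mol, 0.0 kcal/mol from the 58.9 kcal/mol at ωB97M-V/def2-TZVP: within that allowance; with nothing added the two barriers lie 0.3 kcal/mol apart; this step is one of the 116 steps counted.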